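Student: How should I think through this step, `CCC(=O)[C:6]#[N+:1][S-:9].C/[N:4]=[CH:7]/CC(F)(F)F>>CCC(=O)[C:6]1=[N:1][S:9][C@@H:7](CC(F)(F)F)[N:4]1C`?

Tutor: Start with one pointed question: how high must these two molecules climb to close the ring, and how far have the new bonds come at the top of that climb? The step drawn here, read from left to right, is a 1,3-dipolar cycloaddition of a nitrile sulfide to an imine. Partner A is `CCC(=O)[C:6]#[N+:1][S-:9]`, which bears N1, C6 and S9, and partner B is `C/[N:4]=[CH:7]/CC(F)(F)F`, which bears N4 and C7.

Read the groups off the drawing. On partner A, C6 carries a carbonyl group with its ethyl chain, and N1 links C6 to S9, with formal charges on N1 and S9. On partner B, N4 carries a methyl group, and C7 carries a methylene group joined to the trifluoromethyl group.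

The drawing pairs C6 with N4 and S9 with C7, so a ring closes. The product, `CCC(=O)[C:6]1=[N:1][S:9][C@@H:7](CC(F)(F)F)[N:4]1C`, is a five-membered ring. Two bonds form, C6-N4 and S9-C7. C6-N1 is triple in partner A and double in the product, and N4-C7 drops to a single bond.

What does the top of the climb look like? The saddle point, with a single imaginary frequency of 230i cm-1, has 2.07 Å for C6-N4 and 2.89 Å for S9-C7 at the transition state. For scale, the finished ring has C6-N4 measuring 1.39 Å at the product end of the path and S9-C7 measuring 1.87 Å.

How far has each bond come? Charges are IAO charges and bond orders are Wiberg bond orders in the IAO basis, at B3LYP-D3(BJ)/def2-SVP. The structure has C6-N4 with a bond order of 0.31 at the transition state and S9-C7 with a bond order of 0.17, while the two old bonds stand at C6-N1 with a bond order of 2.14 and N4-C7 with a bond order of 1.74. In the calculation, C6-N4 has made 27% of its change in bond order, and S9-C7 has made 17% of its change in bond order. On average the two forming bonds stand at 22% of their change in bond order. This is an early transition state.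

Which partner gives electrons at that point? Partner B has given up 0.08 e of charge at the transition state, and partner A has taken up 0.08 e of charge at the transition state. Before we compare any energies, we need their convention. Here the level is PBE0-D3(BJ)/def2-TZVP//B3LYP-D3(BJ)/def2-SVP in the gas phase, energies are told in free energy (low modes after Grimme, 1 atm) and a barrier is measured from the separated molecules, save where something else is named. The frontier orbitals come next: the gap from the HOMO of partner B to the LUMO of partner A at B3LYP-D3(BJ)/def2-SVP, 4.5 eV, is smaller than the gap from the HOMO of partner A to the LUMO of partner B at B3LYP-D3(BJ)/def2-SVP, 6.0 eV.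

What does it cost to bend each partner into shape? The electronic distortion energy of partner B at B3LYP-D3(BJ)/def2-SVP in the gas phase, 4.1 kcal/mol, is smaller than that of partner A, 14.0 kcal/mol. Against that bill stands an electronic interaction energy of -20.4 kcal/mol between the two distorted partners at the transition state at B3LYP-D3(BJ)/def2-SVP in the gas phase.

Now back to the opening question: how high is the climb? The calculation gives a 17.0 kcal/mol barrier at PBE0-D3(BJ)/def2-TZVP//B3LYP-D3(BJ)/def2-SVP in the gas phase, in free energy (low modes after Grimme, 1 atm), above the separated molecules. And where does the step end? It ends at the ring, with a -31.3 kcal/mol reaction energy at PBE0-D3(BJ)/def2-TZVP//B3LYP-D3(BJ)/def2-SVP in the gas phase, in free energy (low modes after Grimme, 1 atm), between the separate, relaxed molecules of the two sides.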